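`CC(C)[n:7]1[n:1][cH:6][n:5][n:8]1`

Look at the ring as drawn and read off what sits on it. It has five atoms, four nitrogens and one carbon. An isopropyl group sits on N7, whose ring neighbours are N1 and N8. C6 carries a hydrogen, and its ring neighbours are N1 and N5. N5 and N8 carry no substituent and are bonded to each other. N1 sits between N7 and C6.

Here is the step: `CC(C)[n:7]1[n:1][cH:6][n:5][n:8]1>>CC(C)[N-:7][N+:1]#[CH:6].[N:5]#[N:8]`. As drawn, from left to right, this step is a loss of dinitrogen from a 2-substituted tetrazole to a nitrile imine. Two bonds break, C6-N5 and N7-N8. You are left with two fragments, `[CH:6]#[N+:1][N-:7]C(C)C` and `[N:5]#[N:8]`. N1 stays bonded to both N7 and C6, and N5 stays bonded to N8.

What would you expect from these structures alone? The forecaster reasoned that the ring should be hard to split and that the step should be uphill. It thought the nitrile imine would be an energy-rich fragment, since a hydrogen and an alkyl group should spread its charges poorly. The forecaster concluded that an uphill step should have a late transition state with both breaking bonds stretched. The forecaster argued that N7-N8 should stretch earlier than C6-N5 because a nitrogen-nitrogen single bond should be the weaker of the two. The forecaster pictured both bonds breaking in one concerted event through a single transition state and no open-chain intermediate.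

Now walk the path with me. The setting, unless another is named: electronic energy, B3LYP-D3(BJ)/def2-SVP, the gas phase, with a barrier measured from the minimum at the reactant end of the path. And by bond order is meant the Wiberg bond order in the IAO basis.

Keep your eye on C6-N5 and N7-N8. The point at 25% of the stretch of the path in which the bonds change has an electronic energy at B3LYP-D3(BJ)/def2-SVP in the gas phase of 29.1 kcal/mol above the minimum at the reactant end of the path, with 1.38 Å for C6-N5 (bond order 1.21), 1.80 Å for N7-N8 (0.78).

Where does the transition state lie? 64% of the stretch of the path in which the bonds change lies before the transition state. As to its position, the blind forecast that the transition state would be late holds: early or late is judged here by the bond orders: on average the two breaking bonds have come 70% of their way at the transition state (early under 40%, late over 60%), which makes it late; the place on the way, in per cent of the stretch, is a second measure.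

How high does the climb go? The calculation gives a barrier of 53.3 kcal/mol at ωB97M-V/def2-TZVP//B3LYP-D3(BJ)/def2-SVP in the gas phase, in electronic energy, above the minimum at the reactant end of the path. Right beside it stands a barrier of 46.4 kcal/mol at B3LYP-D3(BJ)/def2-SVP in the gas phase, in electronic energy, above the minimum at the reactant end of the path. The blind forecast of 41.0 kcal/mol for the barrier in electronic energy above the minimum at the reactant end of the path at B3LYP-D3(BJ)/def2-SVP in the gas phase turned out 5.4 kcal/mol too low.

Do the two bonds change together or one after the other? N7-N8 has made half of its change by 33% of the stretch of the path in which the bonds change, and C6-N5 has made half of its change by 57% of that stretch. The blind forecast that N7-N8 would change before C6-N5 along the path holds: along the path N7-N8 changes before C6-N5.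

And the shape of the path? The forecast that the path would run in one stage holds: along the path the bonds change in one stage.

Turn once more to C6-N5 and N7-N8. The point at 74% of the stretch of the path in which the bonds change has an electronic energy at B3LYP-D3(BJ)/def2-SVP in the gas phase of 43.7 kcal/mol above the minimum at the reactant end of the path, with 2.01 Å for C6-N5 (bond order 0.31), 2.28 Å for N7-N8 (0.20).

From the point at 74% of that stretch the energy has 18.8 kcal/mol yet to fall to the minimum at the product end of the path. The step as a whole has a reaction energy of 24.9 kcal/mol at B3LYP-D3(BJ)/def2-SVP in the gas phase, in electronic energy, between the minima at the two ends of the path.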